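`C[CH:5]=O.O=[NH+:9][O-]`

Four bonds change in this step: C5-H5 breaks and N9-H9 breaks, while C5-N9 forms and H5-H9 forms. The labelled reaction is `C[CH:5]=O.O=[NH+:9][O-]>>C[C:5](=O)[N+:9](=O)[O-].[H][H]`. In `C[CH:5]=O` the carbonyl carbon C5 carries a methyl group, the carbonyl oxygen and the hydrogen H5. In `O=[NH+:9][O-]` the nitrogen N9 carries two oxygen atoms and the hydrogen H9, and it is drawn with a positive formal charge beside a negative one on an oxygen. The products are `C[C:5](=O)[N+:9](=O)[O-]`, in which the acetyl carbon is joined to the nitro nitrogen, and `[H][H]`. At the saddle point the reacting atoms C5, H5, H9 and N9 form a ring of four atoms. The saddle point and the minima on both sides were optimised at B3LYP-D3(BJ)/def2-SVP in the gas phase, and every other level discussed is a single point on those structures.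

Two questions are open for a case of this kind. How high is the barrier for exchanging four bonds within so small a ring? By how much does the number differ from one level to another?

As to convention, barriers are counted from the separated molecules; unless something else is named they are given in electronic energy, in the gas phase, at B3LYP-D3(BJ)/def2-SVP. For this saddle point, the barrier in electronic energy above the separated molecules in the gas phase, always with the saddle point and the minima on both sides as optimised at B3LYP-D3(BJ)/def2-SVP, comes to 57.8 kcal/mol at B3LYP-D3(BJ)/def2-SVP, 62.0 kcal/mol at B3LYP/def2-SVP, 65.2 kcal/mol at M06-2X/def2-TZVP and 65.0 kcal/mol at ωB97M-V/def2-TZVP. What the dispersion term contributes is available separately: at B3LYP-D3(BJ)/def2-SVP, in electronic energy, the D3(BJ) dispersion term lowers the barrier, counted from the separated molecules, by 4.2 kcal/mol.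

The energy balance of the two sides is a separate matter. The geometry's own level yields a reaction energy of 5.6 kcal/mol in electronic energy between the separate, relaxed molecules of the two sides at B3LYP-D3(BJ)/def2-SVP in the gas phase. Omitting the dispersion term leaves a reaction energy of 7.5 kcal/mol in electronic energy between the separate, relaxed molecules of the two sides at B3LYP/def2-SVP//B3LYP-D3(BJ)/def2-SVP in the gas phase. The two single-point levels with the other basis set give a reaction energy of 6.8 kcal/mol in electronic energy between the separate, relaxed molecules of the two sides at M06-2X/def2-TZVP//B3LYP-D3(BJ)/def2-SVP in the gas phase and a reaction energy of 8.0 kcal/mol in electronic energy between the separate, relaxed molecules of the two sides at ωB97M-V/def2-TZVP//B3LYP-D3(BJ)/def2-SVP in the gas phase.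

There remain the shifts of the barrier against the geometry's own level, taken in the same order. In the calculation, set against B3LYP-D3(BJ)/def2-SVP, M06-2X/def2-TZVP//B3LYP-D3(BJ)/def2-SVP raises the barrier, counted from the separated molecules, by 7.4 kcal/mol, both in electronic energy in the gas phase. Likewise, set against B3LYP-D3(BJ)/def2-SVP, ωB97M-V/def2-TZVP//B3LYP-D3(BJ)/def2-SVP raises the barrier, counted from the separated molecules, by 7.2 kcal/mol, both in electronic energy in the gas phase.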